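Question: for the addition of `C=NN` to `C=CC(=C)N` that gives `[H]/[C-]=[N+](\N)C(C)C(=C)N`, where along the path does the transition state lie, how high is it, and how do the bond changes share the path?

Start from the structures as drawn. In the diene partner `C=C(N)[CH:2]=[CH2:4]`, C2 is the inner carbon of a vinyl group whose methylene end is C4. C2 is also joined to a carbon that bears an amino group and a second methylene end. In the other partner `N[N:7]=[CH2:5]`, N7 is doubly bonded to C5 and carries an amino group. C5 is a methylene carbon, and H5 is one of its two hydrogens. The bond changes can be named one by one: C2-N7 forms, C4-H5 forms, and C5-H5 breaks. C2-C4 drops to a single bond. In the product N7 has three substituents and a formal positive charge, C5 keeps one hydrogen and a formal negative charge, and C4 has become a methyl group.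

What would one expect from these structures alone? The forecaster reasoned that the amino group next to N7 makes this nitrogen the attacking centre, so that the bond to C2 would begin the event. The forecaster pictured negative charge gathering at C4 once N7 attacks, and it reasoned that H5 would cross only afterwards to quench that charge. The path should then run through one transition state in two stages, nitrogen attack and then hydrogen migration. The forecaster inferred that this transition state would be late, since the nitrogen attack was thought to be far along by the time the hydrogen moves. The forecaster argued that the cyclic array of the reacting centres and the charge-separated product should make the step costly, and it guessed the barrier accordingly.

Now follow the path. Two conventions come in here: the bond orders are of Wiberg's kind, in the IAO basis, and unless something else is named, an energy here is an electronic energy at B3LYP-D3(BJ)/def2-SVP in the gas phase, and a barrier is counted from the complex of the two partners.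

The place to look at is the top of the profile, where H5 stands between its two carbons and N7 faces C2: 47% into the stretch of the path in which the bonds change, the electronic energy at B3LYP-D3(BJ)/def2-SVP in the gas phase stands at 50.1 kcal/mol above the complex of the two partners; C4-H5 is 1.29 Å long (bond order 0.57), C2-N7 is 2.04 Å long (0.37), C5-H5 is 1.55 Å long (0.36). The climb comes out as a 50.1 kcal/mol barrier in electronic energy above the complex of the two partners at B3LYP-D3(BJ)/def2-SVP in the gas phase, and a single-point energy on the same geometry yields a 54.8 kcal/mol barrier in electronic energy above the complex of the two partners at ωB97M-V/def2-TZVP//B3LYP-D3(BJ)/def2-SVP in the gas phase. On the height, the blind forecast of 38.0 kcal/mol for the barrier in electronic energy above the complex of the two partners at B3LYP-D3(BJ)/def2-SVP in the gas phase lies 12.1 kcal/mol under the calculated value.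

As for the location of this point, the blind forecast that the transition state would be late does not hold: judged by how far the bond changes have come, the transition state is central.

Beyond the top, the thing to watch is the distance from N7 to C2, and whatever still ties H5 to C5: 75% into the stretch of the path in which the bonds change, the electronic energy at B3LYP-D3(BJ)/def2-SVP in the gas phase stands at 41.6 kcal/mol above the complex of the two partners; C4-H5 is 1.12 Å long (bond order 0.83), C2-N7 is 1.79 Å long (0.70), C5-H5 is 1.93 Å long (0.10).

What remains is how the bond changes are spread over the path. The blind forecast that the path would run in two stages does not hold: along the path the bonds change in one stage. Regarding the sequence of the two forming bonds, the forecast that C2-N7 would change before C4-H5 along the path has the numbers leaning against it: they put C4-H5 ahead, though not by enough on every measure for a firm call.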